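`CC(C)O[C:9]1=[C:6](C(F)(F)F)[C@H:1]2CC[C@@H:8]1[C:4]2=[O:2]>>CC(C)O[C:9]1=[CH:8]CC[CH:1]=[C:6]1C(F)(F)F.[C-:4]#[O+:2]`

`CCC[C:9]1=[C:6](C(F)(F)F)[C@H:1]2CC[C@@H:8]1[C:4]2=[O:2]>>CCC[C:9]1=[CH:8]CC[CH:1]=[C:6]1C(F)(F)F.[C-:4]#[O+:2]`

Read from left to right, both reactions drawn here are of one class: each is a cheletropic loss of carbon monoxide from a cyclic ketone to a diene.

The isopropoxy member and the propyl member share one bicyclic ketone skeleton: a six-membered carbon ring bridged by a single carbonyl carbon. In each, the bridge carbon C4 carries O2 by a double bond and is joined to the bridgehead carbons C1 and C8, which are also linked through two methylene carbons. Along the other path between the bridgeheads, C1 is bonded to C6, C6 to C9 by a double bond, and C9 to C8. C6 carries a trifluoromethyl group in both members. The same bonds change in both reactions: C1-C4 and C8-C4 break, C1-C6 rises to a double bond, C9-C8 rises to a double bond, C4-O2 rises to a triple bond, and C6-C9 drops to a single bond. The one group that is changed stands on C9: an isopropoxy group, bound through its oxygen, in the isopropoxy member, and a propyl group, bound through its end carbon, in the propyl member. C9 holds neither of the two breaking bonds, but it is next to C8, which holds one of them, and it is an end of both C9-C8 and C6-C9. Each reaction gives carbon monoxide, made up of C4 and O2, and a monocyclic diene with the trifluoromethyl group on C6 and the changed group on C9.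

No structure is optimised anew for the other kind of energy: geometries and harmonic frequencies are those of B3LYP-D3(BJ)/def2-SVP; two barriers that lie 1.0 kcal/mol or less apart count as too close to call; a barrier means, for both members, the height above the reactant at its lowest located minimum; the numbers compared are barriers at B3LYP-D3(BJ)/def2-SVP in the gas phase; for the free energies every molecule counts as an ideal gas at 1 atm and 298.15 K.

In electronic energy the calculation gives 35.0 kcal/mol for the isopropoxy member and 35.7 kcal/mol for the propyl member; at 0.7 kcal/mol apart the two are too close to call.

The isopropoxy member comes to a barrier of 31.7 kcal/mol in free energy, the propyl member to one of 32.9 kcal/mol, a gap of 1.2 kcal/mol with the isopropoxy member as the lower.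

Going from electronic energy to free energy, the barrier of the isopropoxy member moves by -3.3 kcal/mol, that of the propyl member by -2.8 kcal/mol; taken as the propyl member's barrier less the isopropoxy member's, the gap is +0.7 kcal/mol in electronic energy and +1.2 kcal/mol in free energy, a move of 0.5 kcal/mol.

Over 320 counted pairs, made of 264 reactions of this class, a gap moves by 0.3 kcal/mol in the median where a barrier moves by 3.0 kcal/mol (sizes alone), and by 0.8 kcal/mol or less in eight pairs of ten; among the 131 pairs with a called gap in electronic energy the order is the same in free energy for 111, the other way round for none and too close to call for 20; this pair is among those counted.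

For a further pair of this class, take the gap in electronic energy as the estimate of the gap in free energy, usually to within 0.8 kcal/mol; a barrier by itself moves by 3.0 kcal/mol in the median, at least twice as far as a gap (0.3 kcal/mol); the 0.8 kcal/mol comes from the spread of the gaps' moves and says nothing of the error of the harmonic treatment.

Worked on this pair: a move of 0.5 kcal/mol, within the allowance of 0.8 kcal/mol; in electronic energy the two are too close to call; in free energy the isopropoxy member has the lower barrier.

How often such an estimate holds was counted on some computed cases of the class; for further cases it may hold less often.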